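Question: how far along its path does the saddle point of this step lie, and where does that place the step among the others of its class?

At the reactant end of the path, before any bond has started to change, the molecule is `C/[CH:1]=[CH:7]/[CH2:6][SiH2:3]C1CC1`. At the other end of the path stands `C[C@H:1]([CH:7]=[CH2:6])[SiH2:3]C1CC1`. As drawn, from left to right, this step is a 1,3-silyl shift of an allylsilane.

Read along the chain of the reactant. C1 carries a methyl group and one hydrogen, and a double bond joins it to C7. C7 carries one hydrogen, and a single bond joins it to C6. C6 is a methylene carbon with two hydrogens, and it is bonded to the silicon atom Si3. Si3 carries two hydrogens and a cyclopropyl group, a three-membered carbon ring attached through one of its ring carbons. The three carbons C6, C7 and C1 thus form an allyl unit with silicon at one end and the methyl group at the other. The two ends of that unit differ as drawn: C6 bears two hydrogens, C1 a hydrogen and a methyl group.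

Now compare the two structures bond by bond. One bond forms, Si3-C1, joining silicon to the carbon that bears the methyl group. One bond breaks, Si3-C6, which parts silicon from the methylene carbon. Between these two sites, C6-C7 rises to a double bond and C7-C1 drops to a single bond. The double bond has therefore changed its place within the allyl unit, and the silicon group has passed from one end of the unit to the other.

The product carries its groups differently. C1, an alkene carbon in the reactant, now bears four different groups: the methyl group, a hydrogen, silicon and the vinyl group made up of C7 and C6. C6 has become a terminal methylene carbon of the new double bond, and C7 bears its one hydrogen on both sides of the step. The two hydrogens and the cyclopropyl group stay on Si3 throughout, the methyl group stays on C1, and the three-membered ring stays closed.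

How far a bond has come means the share that it has made of its change in Wiberg bond order between the path's two ends; energies are electronic, at B3LYP-D3(BJ)/def2-SVP, in the gas phase, counted from the minimum at the reactant end of the path. 47.9 kcal/mol up to the saddle point, +3.8 kcal/mol from end to end of the path. The saddle point has Si3-C1 at 2.31 Å (bond order 0.28) and Si3-C6 at 2.33 Å (bond order 0.26). 51%: so far, on the mean, the two forming and breaking bonds have come at the saddle point; over 45 steps of the class, computed alike, the median is 52%, and the middle eight tenths run from 50% to 54%: this step lies at the lower edge of that span, within a point of its end. Cut in two at their median reaction energy, +4.2 kcal/mol, these steps part so: the less uphill half has its saddle points at a median of 51%, the other half at 53%: in this class the bonds have come less far at the saddle points of the less uphill steps; this step is of the less uphill half. Beside two other classes computed alike, from the most downhill on, each with its median reaction energy and the median of how far the bonds have come at its saddle points: a [4+2] cycloaddition of an alpha-oxoketene with an alkyne to a 4H-pyran-4-one, 102 steps: -58.8 kcal/mol, 24%; a four-centre beta-elimination of a 2-substituted ethylsilane, 33 steps: -6.3 kcal/mol, 54%; this step's class, 45 steps: +4.2 kcal/mol, 52%. Of every 100 steps of this step's class 0 have the bond in Si3-C1's place further along at the saddle point, 100 the one in Si3-C6's place, and in 0 the two are level or no call can be made; in this step Si3-C6 is the further along. In this step's class the bonds have come within 2 points of the class's median in eight of ten or more of the steps: so much to allow for on a next step of the class; less far the less uphill that next step is.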